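On seeing `CCC[C@H:9]([OH:3])[CH3:4]>>CCC[CH:9]=[O:3].[CH4:4]`, the forecaster thought of a four-center elimination. C9 carries O3, the methyl carbon C4 and the propyl chain, and H3 sits on O3. The forecaster pictured H3 crossing from O3 to C4 as C9-C4 and O3-H3 broke, with methane leaving and the carbon-oxygen bond becoming a double bond. It reasoned that all of this would have to pass through a cramped four-membered ring of C9, O3, H3 and C4. To the forecaster this was among the hardest unimolecular steps open to a saturated molecule. The forecaster reasoned that a strong carbon-carbon bond would be stretched close to rupture with little new bonding at that moment to compensate.

The groups were expected to offer small help. The forecaster thought the propyl chain would give only slight stabilization to the developing carbonyl. It judged the leaving methyl group a poor hydrogen acceptor with no radical or ionic stabilization available. It concluded that the cramped ring would dominate the barrier.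

For the geometry, the forecaster expected C9-C4 to be stretched well past a normal single bond, since the methyl group would have to depart substantially for the hydrogen to reach it. It expected the forming C4-H3 bond to be still long, with the hydrogen roughly midway between oxygen and carbon. The forecaster reasoned that bond breaking would be advanced and bond making incomplete, and it concluded that the transition state would be central.

Now the numbers, lengths ahead of energies. Start with the carbon-carbon bond: for C9-C4 the calculation has a C9-C4 distance of 1.53 Å at the reactant end of the path and a C9-C4 distance of 1.98 Å at the transition state. The forecast of 2.15 Å for C9-C4 was 0.17 Å too long.

Next, the bond that the hydrogen is heading for. C4-H3 comes with a C4-H3 distance of 1.10 Å at the product end of the path and a C4-H3 distance of 1.39 Å at the transition state. The forecast of 1.45 Å for C4-H3 was 0.06 Å too long, which counts as a hit.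

The bond that the hydrogen is leaving still needs noting: O3-H3 goes with an O3-H3 distance of 0.97 Å at the reactant end of the path and an O3-H3 distance of 1.33 Å at the transition state.

What moves at the top of the climb? The computed motion carries a single imaginary frequency of 2100i cm-1. Of the stretching of the three forming and breaking bonds in the imaginary mode, C4-H3 makes up 55%, and of the stretching of the three forming and breaking bonds in the imaginary mode, O3-H3 makes up 44%. Of the stretching of the three forming and breaking bonds in the imaginary mode, C9-C4 makes up 1%.

Energies now. What follows is electronic energy at ωB97M-V/def2-TZVP on geometries from B3LYP-D3(BJ)/def2-SVP in the gas phase wherever nothing else is named, with each barrier counted from the minimum at the reactant end of the path. The overall change comes out as a 10.4 kcal/mol reaction energy in electronic energy between the minima at the two ends of the path at ωB97M-V/def2-TZVP//B3LYP-D3(BJ)/def2-SVP in the gas phase. The climb itself comes out as a barrier of 88.4 kcal/mol in electronic energy above the minimum at the reactant end of the path at ωB97M-V/def2-TZVP//B3LYP-D3(BJ)/def2-SVP in the gas phase. The blind forecast of 83.0 kcal/mol for the barrier in electronic energy above the minimum at the reactant end of the path at ωB97M-V/def2-TZVP//B3LYP-D3(BJ)/def2-SVP in the gas phase was 5.4 kcal/mol too low.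

Remaining question: how far has each bond come? Bond orders are Wiberg bond orders in the IAO basis and charges are IAO charges, at B3LYP-D3(BJ)/def2-SVP. The two bonds to the hydrogen show a bond order of 0.28 for C4-H3 at the transition state and a bond order of 0.24 for O3-H3. The two bonds at C9 show a bond order of 0.45 for C9-C4 and a bond order of 1.16 for C9-O3.

A note on charges, kept in pairs for each atom. The oxygen has O3 with a charge of -0.54 e at the reactant end of the path beside O3 with a charge of -0.64 e at the transition state. The methyl carbon has C4 with a charge of -0.40 e at the reactant end of the path beside C4 with a charge of -0.57 e at the transition state.

Back to the bonds, this time as progress. C4-H3 has covered 29% of the way to its product bond order, and O3-H3 has covered 73% of the way to its product bond order. C9-C4 has covered 55% of the way to its product bond order. The path runs in one stage. The three forming and breaking bonds have made 53% of their change in bond order on average at the transition state. The blind forecast that the transition state would be central holds: the transition state is central.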